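`c1coc(-c2[c:4]([O:6][CH2:2][CH:3]=[CH2:12])[cH:7][cH:9][cH:8][cH:1]2)n1`

The benzene ring carries two substituents on neighbouring carbons. C4 bears the ether oxygen O6, and O6 bears an allyl chain through its methylene carbon C2. The chain runs on through C3 to the terminal alkene carbon C12. On one side of C4 stands the ring carbon that holds the oxazolyl group, and on the other side stands C7, which carries only a hydrogen.

What does the drawing ask of these atoms? The step as drawn is `c1coc(-c2[c:4]([O:6][CH2:2][CH:3]=[CH2:12])[cH:7][cH:9][cH:8][cH:1]2)n1>>c1coc(C2=[CH:1][CH:8]=[CH:9][C@H:7]([CH2:12][CH:3]=[CH2:2])[C:4]2=[O:6])n1`. As drawn, from left to right, this step is a Claisen-type [3,3]-sigmatropic rearrangement of an allyl vinyl or allyl aryl ether, sulfide or amine. C7-C12 forms and O6-C2 breaks. In the same step C4-O6 rises to a double bond, C2-C3 rises to a double bond and C3-C12 drops to a single bond.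

What could be foreseen from the structures alone? The forecaster expected the main cost to lie in the ring's loss of aromatic stabilization. It thought the oxazolyl group would ease the step only slightly. The forecaster argued that the ether oxygen would leave readily and that C7 would resist pyramidalization, so the breaking of O6-C2 should run ahead of the forming of C7-C12. Both changes should come in one concerted motion, with one barrier and no intermediate. The transition state should sit near the middle of the path.

Now the path itself, for which two conventions apply. Unless something else is named, barriers are counted from the minimum at the reactant end of the path and given in electronic energy, in the gas phase, at B3LYP-D3(BJ)/def2-SVP. Bond orders are Wiberg bond orders in the IAO basis.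

The two bonds to watch are C7-C12 and O6-C2. For this pair, the point at 1% of the stretch of the path in which the bonds change has an electronic energy at B3LYP-D3(BJ)/def2-SVP in the gas phase of 10.3 kcal/mol above the minimum at the reactant end of the path, with 2.63 Å for C7-C12 (bond order 0.04), 1.52 Å for O6-C2 (0.86). Then, for C7-C12 and O6-C2 again, the point at 49% of that stretch has an energy of 30.7 kcal/mol, with 2.26 Å for C7-C12 (bond order 0.32), 2.11 Å for O6-C2 (0.31). The point at 49% of that stretch is not the path's end: its energy stands 20.4 kcal/mol above the minimum at the product end of the path. The step comes with a 10.3 kcal/mol reaction energy at B3LYP-D3(BJ)/def2-SVP in the gas phase, in electronic energy, between the minima at the two ends of the path.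

Where does the transition state lie? The transition state is reached at 53% of the stretch of the path in which the bonds change. The blind forecast that the transition state would be central holds: at the transition state the two forming and breaking bonds stand, on average, at 55% of their change in bond order; under 40% counts as early and over 60% as late, so it is central; the per cent of the stretch measures something else, the place on the way.

How high is the barrier? The calculation arrives at a barrier of 37.7 kcal/mol at ωB97M-V/def2-TZVP//B3LYP-D3(BJ)/def2-SVP in the gas phase, in electronic energy, above the minimum at the reactant end of the path. The path itself has a barrier of 30.9 kcal/mol at B3LYP-D3(BJ)/def2-SVP in the gas phase, in electronic energy, above the minimum at the reactant end of the path. The blind forecast of 31.0 kcal/mol for the barrier in electronic energy above the minimum at the reactant end of the path at B3LYP-D3(BJ)/def2-SVP in the gas phase proved 0.1 kcal/mol too high, which counts as a hit.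

Do C7-C12 and O6-C2 change together or one after the other? The blind forecast that O6-C2 would change before C7-C12 along the path holds: along the path C7-C12 lags behind O6-C2. In the calculation, O6-C2 is half changed at 37% of the stretch of the path in which the bonds change, and C7-C12 is half changed at 62% of that stretch. At the transition state, O6-C2 is further along than C7-C12.

How many stages does the path have? The blind forecast that the path would run in one stage holds: the path runs in one stage.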